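In `C/[N:8]=[N+:4](\C)[N-:1]c1cccc(Cl)c1.Br[C:5]#[CH:6]>>C[N:8]1[N:4](C)[N:1](c2cccc(Cl)c2)[C:5](Br)=[CH:6]1` the bonds to be made are N8-C6 and N1-C5, and no bond has to be broken outright. As drawn, from left to right, this step is a 1,3-dipolar cycloaddition of an azimine to an alkyne. The azimine `C/[N:8]=[N+:4](\C)[N-:1]c1cccc(Cl)c1` is an open chain of three nitrogen atoms, N8, N4 and N1. N8 carries a methyl group and is joined to N4 by a double bond. N4, the middle atom of the chain, carries the second methyl group and the formal positive charge. N1 carries the formal negative charge and a phenyl ring with a chlorine atom meta to the point of attachment. The alkyne `[CH:6]#[C:5]Br` has a triple bond between C5 and C6; C5 carries a bromine atom and C6 a hydrogen atom. The new bonds join the hydrogen-bearing carbon to the methyl-bearing end of the chain and the bromine-bearing carbon to the aryl-bearing end. N8-N4 drops to a single bond, and C6-C5 drops to a double bond. The product `CN1C=C(Br)N(c2cccc(Cl)c2)N1C` is a five-membered ring of three nitrogen atoms in a row and two carbon atoms, and its drawing bears no formal charge. The level is B3LYP-D3(BJ)/def2-SVP throughout, and the kind of energy is electronic; nothing was optimised in a solvent model: the gas-phase geometries are kept, and the energy in such a model is computed on them as they are; barriers are heights above the separated molecules. In a conductor-like polarizable continuum model of acetonitrile this step's barrier is 11.0 kcal/mol; in the SMD (solvation model based on density) continuum model of acetonitrile it is 9.7 kcal/mol: a change of -1.3 kcal/mol. With 418 steps of this class counted, the shifts centre on a median of -1.0 kcal/mol, with eight of ten inside -1.5 kcal/mol to -0.5 kcal/mol; this step, itself counted, lies within that span. With a further step of the class in view, the barrier in the conductor-like model of acetonitrile less 1.0 kcal/mol serves as the estimate of the one in the SMD model of acetonitrile, the margin being 0.5 kcal/mol, the span's greatest distance from the median; the margin is as wide as the shift scatters in the class and says nothing of a model's accuracy. Carried out on this step, the rule gives 11.0 kcal/mol less 1.0 kcal/mol, that is 10.0 kcal/mol; in the SMD model of acetonitrile the calculation finds 9.7 kcal/mol; the two lie 0.3 kcal/mol apart, inside the margin; with nothing taken off the gap would be 1.3 kcal/mol.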